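`COC(=O)O[C:3](=[CH2:2])[CH-:7][N+:9]#[C:5]C`

A: Both reactions start from one chain: a terminal methylene carbon C2 doubly bonded to C3, then C7 with the negative charge, then N9 with the positive charge, triple-bonded to C5, which carries a methyl group. Here is the methoxycarbonyloxy member, `COC(=O)O[C:3](=[CH2:2])[CH-:7][N+:9]#[C:5]C>>COC(=O)O[C:3]1=[CH:7][N:9]=[C:5](C)[CH2:2]1`, and here the trimethylsilyl member, `C[Si](C)(C)[C:3](=[CH2:2])[CH-:7][N+:9]#[C:5]C>>C[Si](C)(C)[C:3]1=[CH:7][N:9]=[C:5](C)[CH2:2]1`.

B: And the bond changes, as drawn?

A: C5-C2 forms. C3-C2 drops to a single bond, and C7-C3 rises to a double bond. C5-N9 is drawn triple in the reactant and double in the product. Each product is a five-membered ring.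

B: What differs between the two reactions?

A: One group, the one on C3: methoxycarbonyloxy in one member, trimethylsilyl in the other. C3 forms no new bond as drawn, yet it takes part in two of the bonds that change, and it stands next to C2, one end of the new bond.

B: Then three questions are open. What does the exchange of that group do to the barrier? What does it do at the transition state? And where does each step end?

A: Barrier first. What follows is electronic energy at ωB97M-V/def2-TZVP on geometries from B3LYP-D3(BJ)/def2-SVP in the gas phase wherever nothing else is named, with each barrier counted from the reactant at its lowest located minimum. In the calculation, going from the trimethylsilyl member to the methoxycarbonyloxy member raises the barrier in electronic energy above the reactant at its lowest located minimum at ωB97M-V/def2-TZVP//B3LYP-D3(BJ)/def2-SVP in the gas phase by 1.7 kcal/mol, from 10.2 kcal/mol to 11.9 kcal/mol.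

B: Now the transition states. The group stands on C3, and C2 is its neighbour. The next bond to ask about is C5-C2. How long is it in each member, and how far has it come?

A: The bond orders are of Wiberg's kind, in the IAO basis, at B3LYP-D3(BJ)/def2-SVP. The two members are about the same in the C5-C2 distance and the share of its change in bond order that C5-C2 has made, all at the transition state.

B: And where does each transition state lie along its path?

A: The transition state is early in both members.

B: Where does each step end, once the ring is closed?

A: For the computed products, the reaction energy in electronic energy between the separate, relaxed molecules of the two sides at ωB97M-V/def2-TZVP//B3LYP-D3(BJ)/def2-SVP in the gas phase for the methoxycarbonyloxy member, -47.9 kcal/mol, is higher than that for the trimethylsilyl member, -52.1 kcal/mol.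

B: And the barriers from the method that built the geometries? How far does the effect hang on that choice?

A: Computed that way, the barrier in electronic energy above the reactant at its lowest located minimum at B3LYP-D3(BJ)/def2-SVP in the gas phase for the trimethylsilyl member, 13.4 kcal/mol, and that for the methoxycarbonyloxy member, 14.3 kcal/mol, are about the same.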